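A: In `C1CC1[N+:5](=[CH2:7])[O-:4].C[N:2]=[CH2:3]>>C[N:2]1[O:4][N:5](C2CC2)[CH2:7][CH2:3]1`, which bonds have to be made and which have to go?

B: Two new bonds have to be made, C7-C3 and O4-N2, while C7-N5 and C3-N2 each drop to a single bond. As drawn, from left to right, this step is a 1,3-dipolar cycloaddition of a nitrone to an imine. This way round is one of two ways in which these two partners could add; calculation alone does not settle which way such partners take in an experiment.

Take the left side one molecule at a time. The nitrone `C1CC1[N+:5](=[CH2:7])[O-:4]` has a cyclopropyl ring on N5. That nitrogen carries the formal positive charge, and a single bond links it to O4, which carries the formal negative charge. C7 is a methylene end, double-bonded to N5. The imine `C[N:2]=[CH2:3]` has a methyl group on N2, and its methylene end is C3, double-bonded to N2. The product `C[N:2]1[CH2:3][CH2:7][N:5](C2CC2)[O:4]1` is a neutral five-membered ring of two nitrogens, one oxygen and two carbons. In it O4 stands between N2 and N5, and C7 and C3 are methylene groups.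

Reaction energies are differences between the separate, relaxed molecules of the two sides; the energies are electronic, in the gas phase; one set of geometries, optimised at B3LYP-D3(BJ)/def2-SVP, serves both levels. The reaction energy of this step is 1.4 kcal/mol at B3LYP-D3(BJ)/def2-SVP, -1.9 kcal/mol at ωB97M-V/def2-TZVP; that is a shift of -3.3 kcal/mol; the two levels give the reaction energy opposite signs. In this class, with 73 steps counted, the shift has a median of -2.9 kcal/mol, eight of ten from -5.4 kcal/mol to -1.5 kcal/mol; not among those counted, this step lies inside that span. As to a further step of the class, the estimate of the reaction energy at ωB97M-V/def2-TZVP is the value at B3LYP-D3(BJ)/def2-SVP less 2.9 kcal/mol, allowing 2.5 kcal/mol, that span's farthest reach from its median; the margin tells how well the one level can stand in for the other in this class, not how accurate either is. This step by the rule: 1.4 kcal/mol less 2.9 kcal/mol comes to -1.5 kcal/mol; the value computed at ωB97M-V/def2-TZVP is -1.9 kcal/mol; the difference, 0.4 kcal/mol, is inside the margin.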